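In `Clc1ccc([N:2]=[N+:3]=[N-:1])cc1.O=C(C(F)(F)F)[CH:4]=[CH2:8]>>O=C(C(F)(F)F)[C@H:4]1[N:1]=[N:3][N:2](c2ccc(Cl)cc2)[CH2:8]1`, the terminal nitrogen N1 carries no substituent, while N2 bears a para-chlorophenyl ring. On the alkene, C8 is a bare methylene end, and C4 bears a carbonyl group whose other substituent is a trifluoromethyl group. As drawn, from left to right, this step is a 1,3-dipolar cycloaddition of an azide to an alkene.

Which bonds change? N2-C8 and N1-C4 form and close a ring of five atoms. N2-N3 drops to a single bond, and C8-C4 drops to a single bond.

How hard should this be? The forecaster reasoned that the ketone would pull density from the alkene and narrow the frontier gap. It thought that this pull would bring the barrier down. The azide would still have to bend and the alkene to pyramidalize before the new bonds repaid the cost.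

How much energy should the step release? The forecaster expected an exothermic step, with two pi bonds traded for two sigma bonds. It reasoned that closing the ring would cost little. It thought that losing the conjugation of the carbonyl group with the alkene and the azide's own stabilisation would offset part of the gain.

How high does the barrier come out? Unless something else is named, barriers are counted from the separated molecules and given in electronic energy, in the gas phase, at ωB97M-V/def2-TZVP//B3LYP-D3(BJ)/def2-SVP. The calculation gives a 14.3 kcal/mol barrier at ωB97M-V/def2-TZVP//B3LYP-D3(BJ)/def2-SVP in the gas phase, in electronic energy, above the separated molecules. The blind forecast of 15.5 kcal/mol for the barrier in electronic energy above the separated molecules at ωB97M-V/def2-TZVP//B3LYP-D3(BJ)/def2-SVP in the gas phase turned out 1.2 kcal/mol too high, which counts as a hit.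

Does that number move when only the method changes on the same geometries? The barrier in electronic energy above the separated molecules in the gas phase, always with the saddle point and the minima on both sides as optimised at B3LYP-D3(BJ)/def2-SVP, comes to 8.6 kcal/mol at B3LYP-D3(BJ)/def2-SVP, 7.4 kcal/mol at B3LYP-D3(BJ)/6-31G(d), 12.5 kcal/mol at B3LYP-D3(BJ)/def2-TZVP and 14.3 kcal/mol at ωB97M-V/def2-TZVP. The shifts against the geometries' own level come next. In the first comparison, set against B3LYP-D3(BJ)/def2-SVP, B3LYP-D3(BJ)/6-31G(d)//B3LYP-D3(BJ)/def2-SVP lowers the barrier, counted from the separated molecules, by 1.2 kcal/mol; both barriers are in electronic energy in the gas phase. In the second comparison, set against B3LYP-D3(BJ)/def2-SVP, B3LYP-D3(BJ)/def2-TZVP//B3LYP-D3(BJ)/def2-SVP raises the barrier, counted from the separated molecules, by 3.9 kcal/mol; both barriers are in electronic energy in the gas phase.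

What does a surrounding medium do to the barrier? Two media enter here, each with two continuum models. Starting with the first medium, going from the gas phase to a conductor-like polarizable continuum model of acetonitrile at B3LYP-D3(BJ)/def2-SVP, in electronic energy, moves the barrier, counted from the separated molecules, by 0.1 kcal/mol: the two values count as about the same. Its second model is the next case: going from the gas phase to the SMD (solvation model based on density) continuum model of acetonitrile at B3LYP-D3(BJ)/def2-SVP, in electronic energy, lowers the barrier, counted from the separated molecules, by 1.4 kcal/mol. The other medium repeats the pair of models, and going from the gas phase to a conductor-like polarizable continuum model of toluene at B3LYP-D3(BJ)/def2-SVP, in electronic energy, moves the barrier, counted from the separated molecules, by 0.1 kcal/mol: the two values count as about the same. Finally, going from the gas phase to the SMD (solvation model based on density) continuum model of toluene at B3LYP-D3(BJ)/def2-SVP, in electronic energy, lowers the barrier, counted from the separated molecules, by 1.2 kcal/mol.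

Where does the step lead? The step has a -17.6 kcal/mol reaction energy at B3LYP-D3(BJ)/def2-SVP in the gas phase, in electronic energy, between the minima at the two ends of the path. The path shows a -21.9 kcal/mol reaction energy at ωB97M-V/def2-TZVP//B3LYP-D3(BJ)/def2-SVP in the gas phase, in electronic energy, between the minima at the two ends of the path. The two sides show a -26.8 kcal/mol reaction energy at ωB97M-V/def2-TZVP//B3LYP-D3(BJ)/def2-SVP in the gas phase, in electronic energy, between the separate, relaxed molecules of the two sides. The blind forecast of -26.0 kcal/mol for the reaction energy in electronic energy between the separate, relaxed molecules of the two sides at ωB97M-V/def2-TZVP//B3LYP-D3(BJ)/def2-SVP in the gas phase turned out 0.8 kcal/mol too high, which counts as a hit.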